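`Cl[C:5]([CH:8]=[C:1]=[O:10])=[O:6].FC(F)(F)[C:4](C(F)(F)F)=[O:2]`

Compare two molecules that differ in one group, the group on C5: it is chloro in one member and trifluoromethyl in the other. The chloro member starts from `O=C=CC(=O)Cl`, the trifluoromethyl member from `O=C=CC(=O)C(F)(F)F`, and both meet the same partner, `O=C(C(F)(F)F)C(F)(F)F`. Here is the chloro reaction with its labels: `Cl[C:5]([CH:8]=[C:1]=[O:10])=[O:6].FC(F)(F)[C:4](C(F)(F)F)=[O:2]>>FC(F)(F)[C:4]1(C(F)(F)F)[O:6][C:5](Cl)=[CH:8][C:1](=[O:10])[O:2]1`.

Read it with me. What forms? O6-C4 forms and C1-O2 forms. In the same step C4-O2 drops to a single bond, C8-C1 drops to a single bond, O6-C5 drops to a single bond and C5-C8 rises to a double bond. The chloro product, `O=C1C=C(Cl)OC(C(F)(F)F)(C(F)(F)F)O1`, holds a ring of six atoms, and the trifluoromethyl product, `O=C1C=C(C(F)(F)F)OC(C(F)(F)F)(C(F)(F)F)O1`, holds a ring of six atoms as well.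

Where does the changed group sit? C5 forms no new bond of its own, yet it stands right beside O6, an atom that gains one, and its own bonds change order. That leaves you with open questions. What happens to the barrier? What happens at each transition state, bond by bond? And where does the step end?

Take the energy convention now: barriers are counted from the separated molecules; unless something else is named they are given in electronic energy, in the gas phase, at ωB97M-V/def2-TZVP//B3LYP-D3(BJ)/def2-SVP. What does the swap of the group do? In the calculation, from the chloro member to the trifluoromethyl member the barrier in electronic energy above the separated molecules at ωB97M-V/def2-TZVP//B3LYP-D3(BJ)/def2-SVP in the gas phase goes down by 4.4 kcal/mol, from 5.6 kcal/mol to 1.2 kcal/mol.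

Now go to the transition states. Start with O6-C4, on the atom beside C5. How long is it in the two members? O6-C4 at the transition state of the chloro member, 1.90 Å, is shorter than that bond at the transition state of the trifluoromethyl member, 1.94 Å. Then take C1-O2, on the other side of the closing ring. C1-O2 at the transition state of the chloro member, 1.98 Å, is shorter than that bond at the transition state of the trifluoromethyl member, 2.07 Å. Now stay inside each member and set its two distances side by side. O6-C4 at the transition state of the chloro member, 1.90 Å, is shorter than C1-O2, 1.98 Å. O6-C4 at the transition state of the trifluoromethyl member, 1.94 Å, is shorter than C1-O2, 2.07 Å.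

Distances are one measure, bond orders another: bond orders are Wiberg bond orders in the IAO basis, at B3LYP-D3(BJ)/def2-SVP. How far have the forming bonds come? The mean share of their change in bond order that the two forming bonds have made at the transition state of the trifluoromethyl member, 26%, is smaller than that at the transition state of the chloro member, 33%. Where on the path does that put the saddle points? The transition state is early in both members. And how evenly do the bonds change? Here the calculation has the synchronicity at the transition state of the chloro member, 0.88, is larger than that at the transition state of the trifluoromethyl member, 0.81.

Where does each step end? The reaction energy in electronic energy between the separate, relaxed molecules of the two sides at ωB97M-V/def2-TZVP//B3LYP-D3(BJ)/def2-SVP in the gas phase for the chloro member, -20.9 kcal/mol, is higher than that for the trifluoromethyl member, -29.8 kcal/mol. A second look at the two barriers uses the level of the geometries: the barrier in electronic energy above the separated molecules at B3LYP-D3(BJ)/def2-SVP in the gas phase for the chloro member, 0.2 kcal/mol, is higher than that for the trifluoromethyl member, -5.7 kcal/mol.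

Does the C1-O2 distance at the transition state go along with the barrier in this pair?

In this pair the lower barrier in electronic energy above the separated molecules at ωB97M-V/def2-TZVP//B3LYP-D3(BJ)/def2-SVP in the gas phase goes with the longer C1-O2 distance at the transition state.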